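What the forecaster could see was the drawn structures and the bonds that change, and what it could not see was any number of the calculation. The reaction as drawn is `C(F)(F)([C@H]1C(=Cc2cc(Br)cc(c2O1)C)[C:6]([O-:1])=O)F.c1c(ccc(F)c1)[CH2:3][Br:4]>>c1cc(ccc1[CH2:3][O:1][C:6](=O)C1=Cc2cc(Br)cc(C)c2O[C@H]1C(F)(F)F)F.[Br-:4]`. O1-C3 forms and C3-Br4 breaks. The substrate is the carboxylate, and the fluorobenzyl bromide is its partner. As drawn, the step is a displacement of halide from an alkyl halide by a carboxylate.

How high should the barrier be? The forecaster pictured O1 attacking C3 as bromide left from the opposite side. It reasoned that the anion and the neutral partner would first cling together by electrostatics. The forecaster judged the carboxylate a fairly good nucleophile with its charge shared over two oxygens. Conjugation with the ring alkene should soften it further. The nearby trifluoromethyl group should weaken it slightly and raise the barrier a little. The benzylic position should lower the barrier, with the ring overlapping the p-like orbital at C3. The para fluorine should have little net effect. From these opposing effects the forecaster concluded on a single figure for the barrier.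

How long should the two changing bonds be at the transition state? The forecaster reasoned that bromide was a good leaving group, so the step should release energy. The transition state should then be somewhat early. C3-Br4 should be stretched beyond its normal length, and O1-C3 should be long beyond a normal ester single bond. The forecaster guessed a figure for each of these two lengths.

The neural network potential OrbMol v2 yielded the geometries and energies. The zero is the complex of the two partners, in gas-phase electronic energy, where nothing else is named.

How high is the step? This step has a barrier that comes to 14.1 kcal/mol. The blind forecast of 13.0 kcal/mol for the barrier lay 1.1 kcal/mol too low. The path was traced from a single starting conformer.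

What do the reacting atoms look like at the saddle point? The calculation places O1-C3-Br4 at 167° in the transition state.

How far have the bonds changed there? GFN2-xTB gave both the charges and the Wiberg bond orders. The transition state carries a bond order of 0.28 for O1-C3 at the transition state and a bond order of 0.50 for C3-Br4. For the carboxylate, the calculation finds a bond order of 1.40 for C6-O1.

Where has the charge gone? The substrate has given up charge at the saddle point, and the fluorobenzyl bromide has taken up charge at the transition state.

And the lengths? The reactant has a C3-Br4 separation of 1.98 Å at the path's start, and the product has O1-C3 at 1.44 Å at the product end of the path. The saddle point shows O1-C3 of length 2.05 Å in the transition state. The guess of 2.03 Å for O1-C3 was 0.02 Å too short. The bond to the leaving bromide has C3-Br4 at 2.48 Å at the saddle. The forecast of 2.33 Å for C3-Br4 came out 0.15 Å too short. The potential approximates ωB97M-V with def2-TZVPD.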